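`FC(F)(F)c1ccc([N:8]=[N+:1]=[N-:6])cc1.C[C:3]#[CH:5]`

Two bonds have to be made: N8-C3 forms and N6-C5 forms. No bond of either drawn molecule is broken outright. The azide `FC(F)(F)c1ccc([N:8]=[N+:1]=[N-:6])cc1` carries the aryl ring, with its trifluoromethyl group, on N8; N1 is the central nitrogen and N6 the terminal one. The alkyne `C[C:3]#[CH:5]` bears its methyl group on C3 and a hydrogen on C5. In the product `C[c:3]1[n:8](-c2ccc(C(F)(F)F)cc2)[n:1][n:6][cH:5]1` the methyl-bearing carbon is therefore joined to the aryl-bearing nitrogen, and the ring as drawn has five members. At the transition state the reacting atoms form a ring of five atoms.

The structures leave the following open. How high does this saddle point lie? And does that question have one answer, or one for each way of evaluating the energy on the same geometries?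

Any figure needs its convention stated beforehand: what follows is electronic energy at ωB97M-V/def2-TZVP on geometries from B3LYP-D3(BJ)/def2-SVP in the gas phase wherever nothing else is named, with each barrier counted from the separated molecules. Under that convention the cycloaddition has a 20.2 kcal/mol barrier in electronic energy above the separated molecules at ωB97M-V/def2-TZVP//B3LYP-D3(BJ)/def2-SVP in the gas phase.

That value belongs to one of four treatments applied to the same stationary points. Set side by side, with the saddle point and the minima on both sides kept as optimised at B3LYP-D3(BJ)/def2-SVP, the barrier in electronic energy above the separated molecules in the gas phase comes to 14.0 kcal/mol at B3LYP-D3(BJ)/def2-SVP, 22.8 kcal/mol at M06-2X/def2-TZVP, 18.4 kcal/mol at ωB97X-D/def2-SVP and 20.2 kcal/mol at ωB97M-V/def2-TZVP. All four entries describe one saddle point and one pair of separated molecules, and a quoted barrier is complete only when its treatment is named along with it.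

The differences can also be stated against the method that supplied the geometries. For one of the two shifts available, going from B3LYP-D3(BJ)/def2-SVP to ωB97X-D/def2-SVP//B3LYP-D3(BJ)/def2-SVP, in electronic energy in the gas phase, raises the barrier, counted from the separated molecules, by 4.3 kcal/mol. For the other, going from B3LYP-D3(BJ)/def2-SVP to M06-2X/def2-TZVP//B3LYP-D3(BJ)/def2-SVP, in electronic energy in the gas phase, raises the barrier, counted from the separated molecules, by 8.8 kcal/mol.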